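The (methoxycarbonyl)methyl member: `COC(=O)C[C:2]#[C:7][CH2:9][O:4][C:1](C)=[CH2:8]>>COC(=O)C[C:2]([CH2:8][C:1](C)=[O:4])=[C:7]=[CH2:9]`

The 4-acetylphenyl member: `CC(=O)c1ccc([C:2]#[C:7][CH2:9][O:4][C:1](C)=[CH2:8])cc1>>CC(=O)c1ccc([C:2]([CH2:8][C:1](C)=[O:4])=[C:7]=[CH2:9])cc1`

As drawn, from left to right, either reaction is a propargyl Claisen-type [3,3]-sigmatropic rearrangement to an allene.

Same in both: the reacting chain. O4 links C9, a methylene on the alkyne carbon C7, to C1, which carries a methyl group and a double bond to the end methylene C8. C2 is the other alkyne carbon. The six atoms C2, C7, C9, O4, C1 and C8 make up the ring of the transition state. One new bond forms, C8-C2, and one breaks, O4-C9. Other bonds of the ring change as drawn: C1-O4 rises to a double bond, C8-C1 drops to a single bond, C9-C7 rises to a double bond, and C7-C2, triple in the reactant, is a double bond in the product.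

The one thing changed is the group on C2, attached directly to an atom that gains a bond. In the (methoxycarbonyl)methyl member that group is a methylene carrying a methyl ester. In the 4-acetylphenyl member it is a benzene ring with an acetyl group para to C2. Neither the ester carbonyl nor the acetyl carbonyl stands among the reacting atoms.

Both products are allenes, with C2, C7 and C9 in a row and C9 as the end methylene. C2 keeps the varied group and now also holds C8, a methylene leading to C1, the carbonyl carbon of a methyl ketone.

Which barrier is the lower is said only for gaps over 1.0 kcal/mol; the geometries come from B3LYP-D3(BJ)/def2-SVP for both kinds of energy, the harmonic frequencies from the same level; both members' barriers are counted from the reactant at its lowest located minimum; the level and the medium stay the same throughout: B3LYP-D3(BJ)/def2-SVP, in the gas phase; a free energy here means 298.15 K and an ideal gas at 1 atm for every molecule.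

The (methoxycarbonyl)methyl member's barrier stands at 25.3 kcal/mol and the 4-acetylphenyl member's at 28.4 kcal/mol in electronic energy, a gap of 3.1 kcal/mol with the (methoxycarbonyl)methyl member as the lower.

In free energy, the (methoxycarbonyl)methyl member has a barrier of 25.6 kcal/mol and the 4-acetylphenyl member one of 28.0 kcal/mol; the (methoxycarbonyl)methyl member's is the lower by 2.4 kcal/mol.

Going from electronic energy to free energy, the barrier of the (methoxycarbonyl)methyl member moves by +0.3 kcal/mol, that of the 4-acetylphenyl member by -0.4 kcal/mol; taken as the 4-acetylphenyl member's barrier less the (methoxycarbonyl)methyl member's, the gap is +3.1 kcal/mol in electronic energy and +2.4 kcal/mol in free energy, a move of 0.7 kcal/mol.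

With 100 pairs of 73 reactions of this class counted, 0.9 kcal/mol is the median size of a barrier's move and 0.6 kcal/mol that of a gap's; eight of ten gaps move by 0.9 kcal/mol or less; taken over the 77 pairs whose gap is called in electronic energy: the same order in free energy in 69, the other order in none, too close to call in 8; the class's count takes in this pair too.

Where a further pair of the class comes in, the gap in free energy is estimated as the gap in electronic energy, plus or minus 0.9 kcal/mol in eight cases of ten; against a gap's 0.6 kcal/mol, a barrier's own median move is 0.9 kcal/mol: more, but not twice as much; what is counted is what the change of the kind of energy does to a pair's gap, not the error of the harmonic treatment.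

This pair's gap moves by 0.7 kcal/mol, within the allowance of 0.9 kcal/mol; and the order stands: the lower barrier is the (methoxycarbonyl)methyl member's in electronic energy and in free energy.

How often such an estimate holds was counted on some computed cases of the class; for further cases it may hold less often.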